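As drawn, `C[C:2](=[O:3])[C:9](C1OCCO1)=[C:4]=[O:8]` carries the carbonyl oxygen O3 on C2 and the ketene carbon C4 with its oxygen O8, and both ends are joined through C9, which also bears the ring with two oxygen atoms. The alkyne `CO[C:5]#[CH:1]` has a methoxy group on C5 and a hydrogen on C1. In `C[C:5]#[CH:1]` a methyl group takes the place of the methoxy group, and nothing else is altered. The methoxy member in full is `C[C:2](=[O:3])[C:9](C1OCCO1)=[C:4]=[O:8].CO[C:5]#[CH:1]>>CO[c:5]1[o:3][c:2](C)[c:9](C2OCCO2)[c:4](=[O:8])[cH:1]1`. Two bonds form, O3-C5 and C4-C1. The product of each member has a six-membered ring. The group that differs therefore stands directly on C5, an atom that gains a bond to O3.

The forecaster reasoned that the partner bearing C4 was strongly electron-poor and that the electronics of the alkyne would decide the barrier. A methoxy group on C5 would push electron density onto C1, and C1 would then reach the electrophilic C4. Positive character building on C5 should be stabilised directly by the methoxy oxygen. A methyl group on C5 should offer only weak donation, and the alkyne would then be less nucleophilic. The forecaster expected the methoxy member to have the lower barrier, and it guessed the size of the gap.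

Energies are given in electronic energy at ωB97M-V/def2-TZVP//B3LYP-D3(BJ)/def2-SVP in the gas phase, unless something else is named, and a barrier is counted from the separated molecules. The blind forecast that the methoxy member would have the lower barrier holds: the barrier in electronic energy above the separated molecules at ωB97M-V/def2-TZVP//B3LYP-D3(BJ)/def2-SVP in the gas phase for the methoxy member, 12.1 kcal/mol, is lower than that for the methyl member, 21.3 kcal/mol. Between the two members, the barrier in electronic energy above the separated molecules at ωB97M-V/def2-TZVP//B3LYP-D3(BJ)/def2-SVP in the gas phase of the methoxy member lies 9.2 kcal/mol below that of the methyl member. On the size of that gap, the blind forecast of 6.0 kcal/mol for the gap by which the methoxy member would lie below the other, both barriers taken in electronic energy above the separated molecules at ωB97M-V/def2-TZVP//B3LYP-D3(BJ)/def2-SVP in the gas phase, came out 3.2 kcal/mol too small.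

The next place to look is the transition state of each member. The bond orders are of Wiberg's kind, in the IAO basis, at B3LYP-D3(BJ)/def2-SVP. The transition state is early in both members. The bond to ask about at the start is O3-C5, the one that forms at the atom carrying the changed group. The share of its change in bond order that O3-C5 has made at the transition state of the methyl member, 12%, is larger than that at the transition state of the methoxy member, 3%. In distance, O3-C5 at the transition state of the methyl member, 2.32 Å, is shorter than that bond at the transition state of the methoxy member, 2.58 Å. Then comes C4-C1, at the other end of the alkyne. The share of its change in bond order that C4-C1 has made at the transition state of the methyl member, 36%, is larger than that at the transition state of the methoxy member, 30%. Measured along the same bond, C4-C1 at the transition state of the methyl member, 1.99 Å, is shorter than that bond at the transition state of the methoxy member, 2.07 Å. Taking each member on its own, C4-C1 is further along than O3-C5 at the transition state of the methoxy member, and at the transition state of the methyl member, O3-C5 is less advanced than C4-C1.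

At the end of the step, the reaction energy in electronic energy between the separate, relaxed molecules of the two sides at ωB97M-V/def2-TZVP//B3LYP-D3(BJ)/def2-SVP in the gas phase for the methyl member, -58.3 kcal/mol, is higher than that for the methoxy member, -71.7 kcal/mol. For comparison, the barrier in electronic energy above the separated molecules at B3LYP-D3(BJ)/def2-SVP in the gas phase for the methyl member, 13.9 kcal/mol, is higher than that for the methoxy member, 5.0 kcal/mol.

Does the O3-C5 distance at the transition state go along with the barrier in this pair?

In this pair the lower barrier in electronic energy above the separated molecules at ωB97M-V/def2-TZVP//B3LYP-D3(BJ)/def2-SVP in the gas phase goes with the longer O3-C5 distance at the transition state.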